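The forecaster could see the drawn structures, the list of bonds that change, and the method to be used; it could see no number from the calculation. The starting material is `[CH3:8][O:7][C@@H:1]([CH3:6])CCO`, an ether with a methoxy group and a methyl group on the same carbon, C1, and a hydroxyethyl chain on that carbon as well. The products are `[CH2-][O+]=CCCO` and methane. Written with labels, the step is `OCC[C@@H:1]([O:7][CH3:8])[CH3:6]>>OCC[CH:1]=[O+:7][CH2-:8].[CH4:6]`. C1-C6 breaks, which frees the methyl carbon. C8-H8 breaks at the methoxy carbon, and C6-H8 forms, which completes the methane. The reacting atoms C6, C1, O7, C8 and H8 make a ring of five. In the drawn product O7 carries a formal positive charge and C8 a formal negative one.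

From these structures the forecaster reasoned that methane would be a very poor leaving fragment. It reasoned that the negative carbon C8 would have no group next to it to steady the charge. The forecaster judged that the hydroxyethyl chain would be too remote to help at C8. A product with separated charges should cost a great deal of energy in the gas phase, the forecaster thought, so the transition state was expected to come late and to look like the product. The forecaster argued that cutting a carbon-carbon bond to a methyl group would be costly in itself. It reasoned that both bonds being cut should be far gone before any new bonding could pay back. On the lengths, the forecaster expected C1-C6 to be stretched well beyond a normal single bond, and it expected C6-H8 to be still on its way to a methane bond.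

Now the geometry of the calculation. The path starts with C1-C6 measuring 1.53 Å at the reactant end of the path and C8-H8 measuring 1.11 Å. The saddle point shows C6-H8 at 1.34 Å and C8-H8 at 1.45 Å and C1-C6 at 2.40 Å at the transition state. It has a single imaginary frequency of 1372i cm-1. The methane bond ends as C6-H8 measuring 1.10 Å at the product end of the path.

How far has each bond gone at that point? For what comes next, the charges are IAO charges and the bond orders are of Wiberg's kind, in the IAO basis, at B3LYP-D3(BJ)/def2-SVP. The calculation gives C6-H8 with a bond order of 0.54 at the transition state, C8-H8 with a bond order of 0.43 and C1-C6 with a bond order of 0.34. By the same count, the three forming and breaking bonds have made 59% of their change in bond order on average. The methyl carbon bears a charge of -0.40 e on C6 at the reactant end of the path, and the calculation then gives a charge of -0.55 e on C6 at the transition state.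

The cost is the remaining question. A word on conventions: unless something else is named, an energy here is an electronic energy at M06-2X/def2-TZVP on geometries from B3LYP-D3(BJ)/def2-SVP in the gas phase, and a barrier is counted from the minimum at the reactant end of the path. According to the calculation, the same saddle point gives a barrier in electronic energy above the minimum at the reactant end of the path in the gas phase of 90.5 kcal/mol at B3LYP-D3(BJ)/def2-SVP, 97.7 kcal/mol at ωB97M-V/def2-TZVP and 97.3 kcal/mol at M06-2X/def2-TZVP. For the step as a whole the calculation gives a reaction energy of 75.9 kcal/mol in electronic energy between the minima at the two ends of the path at M06-2X/def2-TZVP//B3LYP-D3(BJ)/def2-SVP in the gas phase.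

The guesses can now be taken one at a time. On the height of the climb, the blind forecast of 90.0 kcal/mol for the barrier in electronic energy above the minimum at the reactant end of the path at M06-2X/def2-TZVP//B3LYP-D3(BJ)/def2-SVP in the gas phase came out 7.3 kcal/mol too low. On the place of the saddle point along the path, the blind forecast that the transition state would be late does not hold: the transition state is central. On the bond to hydrogen that makes the methane, the blind forecast of 1.40 Å for C6-H8 at the transition state came out 0.06 Å too long, which counts as a hit. On the carbon-carbon bond, the forecast of 2.20 Å for C1-C6 came out 0.20 Å too short.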